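The question is which way round `CC#COC` adds across `[CH2:1]=[N+:4]([O-:6])c1ccccc1`, and what barrier each orientation has.

Both paths start from the same two molecules and differ in which carbon of the triple bond joins which end of the C1-N4-O6 unit. In `c1ccc([N+:4](=[CH2:1])[O-:6])cc1`, the methylene carbon C1 is double-bonded to N4, N4 bears the phenyl group and a positive formal charge, and O6 bears a negative formal charge. In `CO[C:5]#[C:3]C`, C5 bears the methoxy group, C3 bears the methyl group, and a triple bond joins the two.

The methoxy-bearing carbon at carbon path is drawn as `c1ccc([N+:4](=[CH2:1])[O-:6])cc1.CO[C:5]#[C:3]C>>CO[C:5]1=[C:3](C)[O:6][N:4](c2ccccc2)[CH2:1]1`: C1-C5 forms and O6-C3 forms. Its product, `CO[C:5]1=[C:3](C)[O:6][N:4](c2ccccc2)[CH2:1]1`, has a five-membered ring that runs through C1, N4, O6, C3 and C5, with the methoxy carbon bound to C1 and the methyl carbon bound to O6.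

The methoxy-bearing carbon at oxygen path is drawn as `c1ccc([N+:4](=[CH2:1])[O-:6])cc1.CO[C:5]#[C:3]C>>CO[C:5]1=[C:3](C)[CH2:1][N:4](c2ccccc2)[O:6]1`: C1-C3 forms and O6-C5 forms. Its product, `CO[C:5]1=[C:3](C)[CH2:1][N:4](c2ccccc2)[O:6]1`, also has a five-membered ring, but this one runs through C1, N4, O6, C5 and C3, with the methoxy carbon bound to O6 and the methyl carbon bound to C1.

On both paths C1-N4 drops to a single bond, the bond between C3 and C5 goes from triple to double, and the formal charges on N4 and O6 are gone. Three things remain open. How far has each new bond come at its transition state? How high is each barrier? How do the two products compare in energy?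

At each transition state the reacting atoms form a ring of five atoms. To describe the progress of the new bonds, note that the bond orders are of Wiberg's kind, in the IAO basis, at B3LYP-D3(BJ)/def2-SVP.

Take the pairing of C1 with C5 and of O6 with C3. The optimised structure has 2.15 Å for C1-C5 and 2.36 Å for O6-C3 at the transition state of the methoxy-bearing carbon at carbon path. C1-C5 has made 32% of its change in bond order, and O6-C3 has made 21% of its change in bond order.

The same questions now go to the other orientation, where C1 meets C3 and O6 meets C5. Here the optimised structure has 2.22 Å for C1-C3 and 2.29 Å for O6-C5 at the transition state of the methoxy-bearing carbon at oxygen path. C1-C3 has made 30% of its change in bond order, and O6-C5 has made 22% of its change in bond order.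

Placed on the reaction path, the transition state is early in both paths.

Next come the barriers, both counted from the same two starting molecules. Unless something else is named, barriers are counted from the separated molecules and given in electronic energy, in the gas phase, at ωB97M-V/def2-TZVP//B3LYP-D3(BJ)/def2-SVP. In the calculation, the barrier in electronic energy above the separated molecules at ωB97M-V/def2-TZVP//B3LYP-D3(BJ)/def2-SVP in the gas phase on the methoxy-bearing carbon at carbon path, 10.4 kcal/mol, and that on the methoxy-bearing carbon at oxygen path, 9.8 kcal/mol, are about the same.

How far apart are they? The barrier in electronic energy above the separated molecules at ωB97M-V/def2-TZVP//B3LYP-D3(BJ)/def2-SVP in the gas phase of the methoxy-bearing carbon at oxygen path and that of the methoxy-bearing carbon at carbon path lie 0.6 kcal/mol apart, which counts as about the same.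

For the verdict on the two orientations, the methoxy-bearing carbon at oxygen path and the methoxy-bearing carbon at carbon path lie too close to name a winner.

The products are the next question, and each path has its own reaction energy. Computed for the two five-membered rings, the reaction energy in electronic energy between the separate, relaxed molecules of the two sides at ωB97M-V/def2-TZVP//B3LYP-D3(BJ)/def2-SVP in the gas phase on the methoxy-bearing carbon at oxygen path, -62.9 kcal/mol, is lower than that on the methoxy-bearing carbon at carbon path, -58.0 kcal/mol.

Set side by side once again, the barrier in electronic energy above the separated molecules at B3LYP-D3(BJ)/def2-SVP in the gas phase on the methoxy-bearing carbon at carbon path, 5.3 kcal/mol, and that on the methoxy-bearing carbon at oxygen path, 4.5 kcal/mol, are about the same.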